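Which groups sit on or next to the reacting atoms? The step as drawn is `Fc1ccc(/[CH:4]=[CH:7]\[CH2:9][N:3]=[N+:8]=[N-:6])cc1>>Fc1ccc([C@H:4]([N:6]=[N+:8]=[N-:3])[CH:7]=[CH2:9])cc1`.

The step drawn here, read from left to right, is a [3,3]-sigmatropic shift of an allylic azide (Winstein rearrangement).

What is the molecule on the left? Its backbone is a three-carbon chain, C4, C7 and C9. C4 bears a para-fluorophenyl ring and one hydrogen, and the ring carries its fluorine para to C4. C7 bears one hydrogen and shares the double bond with C4, and the ring and C9 are drawn cis across that bond. C9 is a methylene carbon bound to the azide group through N3. In that azide group, N8 carries the formal positive charge, and N6, the free end, carries the formal negative charge.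

What is the molecule on the right? Here the azide group stands on C4, bound through N6. C4 now bears the fluorophenyl ring, one hydrogen, N6 and C7, and it is drawn as a stereocentre of one configuration. C7 and C9 share the double bond, with C9 as a terminal methylene carbon. N3 is the free end of the azide group and carries the formal negative charge.

Which bonds are new and which are gone? N6-C4 forms, and N3-C9 breaks. C7-C4 drops to a single bond, and C9-C7 rises to a double bond.

By reaction energy is meant the difference between the reactant and the product, each at its lowest located minimum; one set of geometries, optimised at B3LYP-D3(BJ)/def2-SVP, serves both levels; all energies are electronic energies in the gas phase. From M06-2X/def2-TZVP to ωB97M-V/def2-TZVP this step's reaction energy goes from 1.4 kcal/mol to 0.6 kcal/mol: the reaction energy shifts by -0.8 kcal/mol. For this class (108 counted steps), the median shift is -0.7 kcal/mol and eight of ten fall between -1.0 kcal/mol and -0.1 kcal/mol; among those counted, this step lies inside that span. As to a further step of the class, take 0.7 kcal/mol off the value at M06-2X/def2-TZVP, and the result estimates its reaction energy at ωB97M-V/def2-TZVP, usually to within 0.6 kcal/mol (how far the span above reaches from its median); that margin is on the change of level alone. On this step: 1.4 kcal/mol less 0.7 kcal/mol gives 0.7 kcal/mol; the value computed at ωB97M-V/def2-TZVP is 0.6 kcal/mol, a gap of 0.1 kcal/mol, inside the margin.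

How often such an estimate holds was counted on some computed cases of the class; for further cases it may hold less often.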